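How high is the barrier for turning the amide on this ring? Here is the drawing: `[C:3]([N:6]1[CH2:2]CCC[CH2:7]1)([C:5]1[C:4](=O)/C(=C/c2c[nH]c3ncccc23)OC=1Nc1ccccc1)=[O:1]`. A piperidine ring hangs through N6 from the carbonyl carbon C3, and C3 sits on C5 of an oxygen-containing ring that also carries an anilino group next to C5 and a ketone at C4. The moving part is C3-N6. No bond forms or breaks: this is a turn around the carbon-nitrogen bond in a tertiary amide. The side of O1 is held by C7 in the form it leaves and by C2 in the form it reaches. The source of both geometries and energies is a neural network potential, OrbMol v2.

The forecaster had the structures, the kind of step and a remark on the starting form, and no number. The forecaster reasoned that the ring arms on N6 were nearly equivalent, so the end state would sit close to the start and the cost would lie almost entirely in the saddle. In this thinking the barrier came from breaking the donation of the N6 lone pair into the carbonyl at C3, and that donation looked weakened: C5 was the electron-rich centre of a push-pull enamine, fed by the anilino nitrogen and drained by the ketone at C4, and it pushed density toward C3, making the carbonyl a poorer acceptor. The forecaster took the anilino hydrogen to bond to O1, holding the carbonyl roughly in the ring plane and polarising it, which favoured the planar amide a little. That pose, the forecaster judged, kept the piperidine arm crowded against the ketone oxygen at C4, leaving the ground state somewhat strained and twisted, with rotation relieving part of that strain. With nothing in the gas phase to steady the polar planar form, the forecaster brought the barrier down a little further. At the saddle the forecaster pictured N6 pyramidalising and losing its double-bond character, with the axis stretching.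

Barriers start from the starting minimum, in gas-phase electronic energy. The computation shows a barrier of 14.6 kcal/mol. The barrier is that of one initial conformer. For the barrier the forecast was 13.5 kcal/mol, 1.1 kcal/mol too low. End minus start comes to -0.7 kcal/mol, and the two count as level. C7 and C2 are alike in the drawing, so any gap between the ends comes from the shape of the rest.

Now the geometry along the path. C3-N6 goes from 1.35 Å through 1.42 Å in the transition structure to 1.35 Å. The guess for the axis at the transition state, 1.44 Å, was 0.02 Å too long. The angle sum at N6 moves from 358° through about 335° at the saddle point to 358°. Then the torsions, which follow the turn itself. The torsion angle O1-C3-N6-C2 moves from about 155° through 63° at the saddle to about 5°. In the form it leaves the torsion O1-C3-N6-C7 is about -10°, at the saddle point -63°, in the form it reaches about -155°. At the saddle point both groups on N6 lean toward O1, one on each face of the carbonyl plane. At the transition state C3-O1 comes to 1.23 Å; it is 1.24 Å in the form it leaves and 1.24 Å in the form it reaches. C3-C5 goes from 1.47 Å through 1.44 Å at the saddle to 1.47 Å. OrbMol v2 mimics ωB97M-V in def2-TZVPD. C5-C3 turns as well on the way. The tilt about C5-C3, counted from flat, is about 25° in the form it leaves, about 0° at the saddle point and about 30° in the form it reaches. Just one of the two paths over the top was computed.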